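`COC(OC)[C:3](=[O:5])[CH:4]=[C:9]=[O:7].FC(F)(F)[CH:2]=[O:6]`

What does a trifluoromethyl group in place of a hydrogen on C2 do to the barrier and the transition state when an aldehyde adds to `COC(OC)C(=O)C=C=O`? The trifluoromethyl member is drawn `COC(OC)[C:3](=[O:5])[CH:4]=[C:9]=[O:7].FC(F)(F)[CH:2]=[O:6]>>COC(OC)[C:3]1=[CH:4][C:9](=[O:7])[O:6][C@H:2](C(F)(F)F)[O:5]1`, and the hydrogen member is drawn `COC(OC)[C:3](=[O:5])[CH:4]=[C:9]=[O:7].[CH2:2]=[O:6]>>COC(OC)[C:3]1=[CH:4][C:9](=[O:7])[O:6][CH2:2][O:5]1`. The aldehyde carbon is C2, and the varied group sits directly on it. C2 gains a bond: O5-C2 forms there. The second new bond, C9-O6, forms at the aldehyde oxygen, one atom away from C2. The dimethoxymethyl group on C3 is common to both members. Along the drawn path, C3-C4 rises to a double bond, while O5-C3, C4-C9 and C2-O6 each drop to a single bond. Each product is a six-membered ring with two ring oxygens.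

The forecaster reasoned that the trifluoromethyl group would pull electron density through the bonds and make C2 a better acceptor for O5. It thought O6 would donate somewhat less well to C9. The forecaster judged that closing O5-C2 would be the demanding part, and that the activation of C2 would outweigh the loss at O6. The forecaster expected the trifluoromethyl member to have the lower barrier, and it reasoned that the reactivity of formaldehyde would limit the gap.

Barriers are counted from the separated molecules; unless something else is named they are given in electronic energy, in the gas phase, at ωB97M-V/def2-TZVP//B3LYP-D3(BJ)/def2-SVP. Concerning the direction of the effect, the blind forecast that the trifluoromethyl member would have the lower barrier holds: the barrier in electronic energy above the separated molecules at ωB97M-V/def2-TZVP//B3LYP-D3(BJ)/def2-SVP in the gas phase for the hydrogen member, 3.9 kcal/mol, is higher than that for the trifluoromethyl member, 2.7 kcal/mol. The blind forecast of 2.0 kcal/mol for the gap by which the trifluoromethyl member would lie below the other, both barriers taken in electronic energy above the separated molecules at ωB97M-V/def2-TZVP//B3LYP-D3(BJ)/def2-SVP in the gas phase, came out 0.8 kcal/mol too large, which counts as a hit. Between the two members, the barrier in electronic energy above the separated molecules at ωB97M-V/def2-TZVP//B3LYP-D3(BJ)/def2-SVP in the gas phase of the trifluoromethyl member lies 1.2 kcal/mol below that of the hydrogen member.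

Next come the transition states. Bond orders are Wiberg bond orders in the IAO basis, at B3LYP-D3(BJ)/def2-SVP. The varied group stands on C2. The bond to ask about next is O5-C2. The share of its change in bond order that O5-C2 has made at the transition state of the hydrogen member, 19%, is smaller than that at the transition state of the trifluoromethyl member, 27%. Within the hydrogen member, O5-C2 and C9-O6 are about equally far along at the transition state of the hydrogen member. The other new bond, C9-O6, joins the ketene carbon to the aldehyde oxygen. The two members are about the same in the mean share of their change in bond order that the two forming bonds have made and the share of its change in bond order that C9-O6 has made, all at the transition state. What remains is how evenly the two new bonds change, and here the synchronicity at the transition state of the trifluoromethyl member, 0.82, is smaller than that at the transition state of the hydrogen member, 0.99. As for the position on the path, the transition state is early in both members. Turning to the products, the reaction energy in electronic energy between the separate, relaxed molecules of the two sides at ωB97M-V/def2-TZVP//B3LYP-D3(BJ)/def2-SVP in the gas phase for the trifluoromethyl member, -32.8 kcal/mol, is higher than that for the hydrogen member, -33.9 kcal/mol. Last, the barrier in electronic energy above the separated molecules at B3LYP-D3(BJ)/def2-SVP in the gas phase for the trifluoromethyl member, -2.8 kcal/mol, is lower than that for the hydrogen member, -0.4 kcal/mol.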